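`C[C:3]1(C)[CH:6]=[CH:8][CH:4]=[C:2](c2ccc(Cl)cc2)[S:1]1`

Two methyl groups sit on C3, and a para-chlorophenyl ring sits on C2, the ring carbon next to sulfur, in the step `C[C:3]1(C)[CH:6]=[CH:8][CH:4]=[C:2](c2ccc(Cl)cc2)[S:1]1>>C[C:3](C)=[CH:6]/[CH:8]=[CH:4]\[C:2](c1ccc(Cl)cc1)=[S:1]`. As drawn, from left to right, this step is a six-electron ring opening of a 2H-thiopyran, in which the bond from sulfur to the saturated ring carbon breaks, to an open-chain thiocarbonyl compound with a cis middle double bond. The reactant is a six-membered ring made up of S1, C3, C6, C8, C4 and C2. Sulfur is the one atom in the ring that is not carbon, and it holds two single bonds, one to C2 and one to C3. C3 is the saturated ring carbon: it carries its two methyl groups and has no hydrogen. C6 and C8 each carry one hydrogen and are joined by a double bond. C8 is joined by a single bond to C4, which also carries one hydrogen. C4 is joined by a double bond to C2, the carbon that carries the aryl ring. One bond in the ring is lost outright: S1-C3 breaks, and the ring opens. The drawn double bonds change places along the chain. C3-C6 rises to a double bond, C6-C8 drops to a single bond, C8-C4 rises to a double bond, C4-C2 drops to a single bond, and S1-C2 rises to a double bond. In the product, S1 has a single neighbour, C2, in a thiocarbonyl group that also bears the aryl ring, and C3 is an alkene carbon with two methyl groups at the other end of the chain. The two barriers are taken from the reactant at its lowest located minimum; one level serves throughout, B3LYP-D3(BJ)/def2-SVP, for geometries and harmonic frequencies too; free energies are for an ideal gas at 1 atm, 298.15 K; in this class one molecule passes through the saddle point. A free energy of activation holds more than the electronic barrier: the changes in zero-point energy and thermal enthalpy, and the entropy change times minus the temperature. This step's barrier is 24.6 kcal/mol in electronic energy and 22.9 kcal/mol in free energy: a correction of -1.7 kcal/mol. By itself the entropy term is -0.4 kcal/mol: on one molecule's way to the saddle point, translation and nearly all rotation stay as they were. 53 steps of the class are counted: their median correction is -1.6 kcal/mol, and four of five run from -2.2 kcal/mol to -1.4 kcal/mol; this step's correction lies inside that range. For a further step of the class: its electronic barrier less 1.6 kcal/mol, margin 0.6 kcal/mol: enough in at least four of five counted steps. Tried on this step: 24.6 kcal/mol with 1.6 kcal/mol taken off comes to 23.0 kcal/mol; the calculation gives 22.9 kcal/mol: 0.1 kcal/mol off, inside the margin. B3LYP-D3(BJ)/def2-SVP puts this step's electronic barrier too low: on the same geometries ωB97M-V/def2-TZVP gives 32.4 kcal/mol.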